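`N#CC[C:2]1=[CH:9][C:6](=O)[C@H:7]1F`

Bonds at stake: C6-C7 breaks, C6-C9 rises to a double bond, C2-C7 rises to a double bond, and C9-C2 drops to a single bond. No atom enters or leaves: one molecule goes in, one isomer comes out.

Reactant: `N#CC[C:2]1=[CH:9][C:6](=O)[C@H:7]1F`. Its ring is a four-membered carbocycle holding a ketone carbonyl and one carbon-carbon double bond. Walking round the ring: C2 carries the side chain and is double-bonded to C9; C9 is joined to the carbonyl carbon C6; C6 is joined to C7; C7 links back to C2.

Now the groups. C7 carries one fluorine and one hydrogen and is the one stereocentre in the molecule, drawn with a defined configuration. C2 carries a cyanomethyl group: a methylene attached to C2, with the cyano group at the end of that chain. So the fluorine and the cyanomethyl group sit on neighbouring ring atoms, C7 and C2. C9 bears just a hydrogen, and C6 just its oxygen.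

Product: `N#CC/[C:2]([CH:9]=[C:6]=O)=[CH:7]/F`, an open chain with no ring left. C2 is now the branch point: it holds the cyanomethyl group, untouched, and is double-bonded to C7 and single-bonded to C9. C7 sits at one end of the chain and keeps its fluorine and its hydrogen. C9 keeps its hydrogen and is double-bonded to C6, and C6 keeps its oxygen, also by a double bond, so C9, C6 and the oxygen make a cumulated unit at the other end. C7 has stopped being a stereocentre. The stereochemistry now lies in the double bond between C2 and C7: as drawn, the fluorine stands on the same side as C9, and the cyanomethyl group on the opposite side.

30 reactions that we have computed ourselves make up a card of this reaction's class: each, as drawn, an electrocyclic ring opening of a cyclobutenone to a vinylketene, each with a path that joins its two ends; all of them are computed here along the path that forms the new stereogenic double bond in the (Z) form, and start from a 4-fluorocyclobutenone with a group at position 3. At ωB97M-V/def2-TZVP//B3LYP-D3(BJ)/def2-SVP in the gas phase, all energies are electronic; a barrier counts from the minimum at the reactant end of the path. The card's median barrier is 26.0 kcal/mol, and eight of ten of its barriers lie between 24.6 kcal/mol and 38.5 kcal/mol. As an estimate for a member left out, the median of the others has a mean absolute error of 3.0 kcal/mol; for 77% of the members it lies within two kcal/mol. The card's estimate for this reaction, made without it, comes to 26.0 kcal/mol. The calculation gives a barrier of 37.8 kcal/mol. This barrier lies inside the span in which eight of ten of the card's barriers lie. The estimate missed by 11.8 kcal/mol, too low; that is larger than the card's mean error of 3.0 kcal/mol. At the saddle point, for C6-C7 the card's middle eight tenths run from 2.07 Å to 2.12 Å, the card's estimate is 2.10 Å, the calculated length 2.09 Å. The saddle point is central, judged by how far the bond changes have come.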